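`[H]/[N:1]=[CH:9]/[CH:4](ON)[CH:8]=O`

C4 carries an aminooxy group through its oxygen, a formyl group whose carbon is C8, one hydrogen, and the imine carbon C9. C9 bears one hydrogen and is doubly bonded to N1, which bears one hydrogen as well. The step as drawn is `[H]/[N:1]=[CH:9]/[CH:4](ON)[CH:8]=O>>NO/[CH:4]=[CH:9]\[NH:1][CH:8]=O`. By its class are meant the steps of two public data sets, computed anew, that share its pattern of bonds formed, broken and changed in order between the same elements.

What is the reactant? It is a small open-chain molecule with an imine and an aldehyde on either side of C4, the carbon that holds the aminooxy group. N1 and C8 share no bond as drawn: C9 and C4 stand between them.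

Which bonds change? Four bonds change, all among these four atoms. N1-C8 forms, joining the imine nitrogen to the formyl carbon. C8-C4 breaks, so the formyl group leaves C4. C4-C9 rises to a double bond. N1-C9 drops to a single bond.

What shape do the reacting atoms take at the saddle point? There N1, C9, C4 and C8 form a ring of four atoms.

What stays in place? The aminooxy group remains on C4, and C8 keeps its oxygen and its hydrogen. The hydrogens on N1, C9 and C4 remain on those atoms, so no hydrogen changes its position in this step.

What is new in the product? N1 is now the nitrogen of a formamide unit and bears its hydrogen, C9 and the formyl group. The new double bond runs between C4 and C9, and it is drawn with the aminooxy group and N1 on the same side.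

Both barriers are electronic energies in the gas phase, counted from the minimum at the reactant end of the path, on geometries from B3LYP-D3(BJ)/def2-SVP.

From M06-2X/def2-TZVP to ωB97M-V/def2-TZVP this step's barrier goes from 58.1 kcal/mol to 58.3 kcal/mol: by +0.2 kcal/mol. Over 282 steps of the class, computed alike, that change has a median of -0.1 kcal/mol; its middle eight tenths run from -0.8 kcal/mol to +1.0 kcal/mol: this step lies inside that span. The class's median move, -0.1 kcal/mol, is small: what counts on a next step of this class computed alike is the allowance: the barrier at M06-2X/def2-TZVP with the median added came within 1.1 kcal/mol of the barrier at ωB97M-V/def2-TZVP in eight of ten or more of these steps. For this step the sum is 58.0 kcal/mol and the barrier at ωB97M-V/def2-TZVP 58.3 kcal/mol: 0.3 kcal/mol apart, within the allowance; with nothing added the two barriers lie 0.2 kcal/mol apart; this step is one of the 282 steps counted.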